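Both reactants are the same molecule, `CC=C=O`, a ketene whose outer carbon bears one methyl group and one hydrogen. In the labelled drawing `C[CH:7]=[C:4]=O.CC=[C:2]=[O:9]>>C/C=[C:2]1\[C@@H:7](C)[C:4](=O)[O:9]1` the two copies take different parts. The one that supplies C7 and C4 reacts through its carbon-carbon double bond: C7 is the methyl-bearing carbon and C4 is the cumulated carbon next to it, which keeps its own oxygen. The other copy reacts through its carbonyl group, made of the cumulated carbon C2 and the oxygen O9, and it keeps its carbon-carbon double bond outside the new ring. The product `C/C=[C:2]1/[O:9][C:4](=O)[C@@H:7]1C` is a four-membered lactone with an ethylidene group on one ring carbon. To reach it, C7-C2 forms and C4-O9 forms. In the drawing C7-C4 drops to a single bond, and C2-O9 drops to a single bond as well.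

From the structures alone, the forecaster reasoned that C7 is the nucleophilic site of its ketene. It reasoned that C2 is the electrophilic site of the partner. Attack of C7 on C2 was therefore expected to open the reaction, and the forecaster pictured negative charge passing onto O9 while C4 would be left acylium-like. Closure of O9 onto C4 should then come as an acylation within the same molecule. The forecaster thought that this closure would take place once the barrier was crossed, so that the path would fall into two stages, although no intermediate was expected to persist. The forecaster argued that the required mutual orientation and the loss of the cumulene conjugation would cost energy, while the methyl group on C7 would help the attack. For the leading bond the forecaster expected a geometry about midway at the top, and so a central transition state.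

Two conventions come next. For the energies, what follows is electronic energy at B3LYP-D3(BJ)/def2-SVP in the gas phase wherever nothing else is named, with each barrier counted from the complex of the two partners. For the bonds, bond orders are Wiberg bond orders in the IAO basis and charges are IAO charges.

The place to look is the top of the profile, where the two ring-closing contacts can be set side by side: at 43% of the stretch of the path in which the bonds change the electronic energy at B3LYP-D3(BJ)/def2-SVP in the gas phase is 23.4 kcal/mol above the complex of the two partners, with C7-C2 at 1.64 Å (bond order 0.73), C4-O9 at 2.42 Å (0.15). The leading bond, C7-C2, is further along at the top than the forecaster's guess of about midway. The climb to this point amounts to a 23.4 kcal/mol barrier in electronic energy above the complex of the two partners at B3LYP-D3(BJ)/def2-SVP in the gas phase. A single-point energy on the same geometries yields a 24.3 kcal/mol barrier in electronic energy above the complex of the two partners at ωB97M-V/def2-TZVP//B3LYP-D3(BJ)/def2-SVP in the gas phase. On the height of the barrier, the blind forecast of 24.0 kcal/mol for the barrier in electronic energy above the complex of the two partners at B3LYP-D3(BJ)/def2-SVP in the gas phase came out 0.6 kcal/mol too high, which counts as a hit. The blind forecast that the transition state would be central holds: judged by how far the bond changes have come, the transition state is central.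

What remains to be followed is the contact between C4 and O9, down to the product end of the stretch. There, at 99% of the stretch of the path in which the bonds change the electronic energy at B3LYP-D3(BJ)/def2-SVP in the gas phase is 6.6 kcal/mol below the complex of the two partners, with C7-C2 at 1.51 Å (bond order 0.96), C4-O9 at 1.43 Å (0.92). As for the sequence of the two bonds, the blind forecast that C7-C2 would change before C4-O9 along the path holds: along the path C7-C2 changes before C4-O9. Concerning the shape of the profile, the forecast that the path would run in two stages does not hold: the path runs in one stage.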